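`C[N+:1](=[CH2:2])[N-:4]C(=O)C(F)(F)F.Br[C:7]#[CH:8]`

Which bonds among N1, C2, N4, C7 and C8 have to be made and broken in `C[N+:1](=[CH2:2])[N-:4]C(=O)C(F)(F)F.Br[C:7]#[CH:8]>>C[N:1]1[CH2:2][CH:8]=[C:7](Br)[N:4]1C(=O)C(F)(F)F`?

The step drawn here, read from left to right, is a 1,3-dipolar cycloaddition of an azomethine imine to an alkyne.

What are the two molecules on the left? The first, `[CH2:2]=[N+:1](C)[N-:4]C(=O)C(F)(F)F`, has a three-atom chain of C2, N1 and N4. C2 is a methylene end, double-bonded to N1, and N1 bears a methyl group and the formal positive charge. N4 bears the formal negative charge and a trifluoroacetyl group. The second, `[CH:8]#[C:7]Br`, is a terminal alkyne: a triple bond joins C7, which bears the bromine, to C8, which bears the hydrogen.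

What stands on the right? The product `C[N:1]1[CH2:2][CH:8]=[C:7](Br)[N:4]1C(=O)C(F)(F)F` is one neutral molecule with a five-membered ring, running from N1 through C2, C8, C7 and N4 and back to N1.

Which bonds differ between the two sides? Two bonds form. C2-C8 forms between the methylene end and the hydrogen-bearing alkyne carbon, and N4-C7 forms between the acylated nitrogen and the bromine-bearing carbon. C2-N1 drops to a single bond, and C8-C7 drops to a double bond. No atom leaves either molecule.

Electronic energies in the gas phase are used throughout; one set of geometries, optimised at B3LYP-D3(BJ)/def2-SVP, serves both levels; a reaction energy is the difference between the separate, relaxed molecules of the two sides.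

The reaction energy of this step is -56.5 kcal/mol at M06-2X/def2-TZVP, -60.3 kcal/mol at ωB97M-V/def2-TZVP; the shift is -3.8 kcal/mol.

In this class, with 137 steps counted, the shift has its median at -3.2 kcal/mol; -4.0 kcal/mol to -2.5 kcal/mol holds eight of ten; this step, one of those counted, lies inside that span.

With a further step of this class in hand, take 3.2 kcal/mol off the value at M06-2X/def2-TZVP, and the result estimates that step's reaction energy at ωB97M-V/def2-TZVP, usually to within 0.8 kcal/mol, that span's farthest reach from its median; such a margin covers the move from one level to the other and says nothing of the error left at the second.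

On this step: -56.5 kcal/mol less 3.2 kcal/mol gives -59.7 kcal/mol, where ωB97M-V/def2-TZVP gives -60.3 kcal/mol, 0.6 kcal/mol away, inside the margin.

How often such an estimate holds was counted on some computed cases of the class; for further cases it may hold less often.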